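`COC(=O)[C:5]#[N+:6][N-:7]C.c1coc(C[C:3]#[CH:1])n1`

Start with the ring of five atoms in which the bonds change: C5, N6, N7, C3 and C1. Walk through them in turn and you go once around the ring of the product. Here is the reaction as drawn, with those atoms labelled: `COC(=O)[C:5]#[N+:6][N-:7]C.c1coc(C[C:3]#[CH:1])n1>>COC(=O)[c:5]1[n:6][n:7](C)[c:3](Cc2ncco2)[cH:1]1`. As drawn, from left to right, this step is a 1,3-dipolar cycloaddition of a nitrile imine to an alkyne.

Let us read the left side carefully. In the nitrile imine, C5 carries the ester group and is joined by a triple bond to N6. N6 bears the positive formal charge. N7 is joined to N6, bears the negative formal charge and carries a methyl group. So C5, N6 and N7 form a chain of three atoms. In the alkyne, C1 is the carbon that carries the hydrogen, and C3 is the carbon joined to it by the triple bond. C3 also carries a methylene group, and that group links it to the oxazole ring, which looks the same on both sides of the arrow.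

Now you can read off the change. Two bonds form: C5-C1 and N7-C3. Each end of the chain meets one end of the alkyne. On the right, the five atoms stand in one ring: N7 carries its methyl group, C3 the methylene group, C1 its hydrogen and C5 the ester group.

So let us walk the path from the reactant end to the product end, with a few questions to ask as we go. Two conventions come first. Unless something else is named, an energy here is an electronic energy at B3LYP-D3(BJ)/def2-SVP in the gas phase, and a barrier is counted from the complex of the two partners. By bond order is meant the Wiberg bond order in the IAO basis.

Where does the transition state lie? The transition state lies at 18% of the stretch of the path in which the bonds change.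

And how high is it? The calculation gives a barrier of 11.8 kcal/mol above the complex of the two partners, in electronic energy at B3LYP-D3(BJ)/def2-SVP in the gas phase. Beside it stands a barrier of 14.4 kcal/mol above the complex of the two partners, in electronic energy at ωB97M-V/def2-TZVP//B3LYP-D3(BJ)/def2-SVP in the gas phase.

How much of the bond change has happened at that saddle point? The two forming bonds have made 14% of their change in bond order at the transition state, on average: by that measure (under 40% early, over 60% late) it is early; where it lies on the way, in per cent of the stretch, is another measure.

Now look at the pairs C5 and C1, and N7 and C3. 26% into the stretch of the path in which the bonds change, the electronic energy at B3LYP-D3(BJ)/def2-SVP in the gas phase stands at 10.9 kcal/mol above the complex of the two partners; C5-C1 is 2.14 Å long (bond order 0.35), N7-C3 is 2.49 Å long (0.20).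

Do the two new bonds change together or one after the other? Along the path N7-C3 lags behind C5-C1. C5-C1 reaches half of its change at 41% of the stretch of the path in which the bonds change, and N7-C3 reaches half of its change at 59% of that stretch. Along the path the bonds change in one stage.

Stay with C5-C1 and N7-C3 for one further point. 75% into the stretch of the path in which the bonds change, the electronic energy at B3LYP-D3(BJ)/def2-SVP in the gas phase stands at 47.6 kcal/mol below the complex of the two partners; C5-C1 is 1.50 Å long (bond order 1.12), N7-C3 is 1.89 Å long (0.82). The path goes on beyond the point at 75% of that stretch: the energy there is still 56.9 kcal/mol above the minimum at the product end of the path. For the step as a whole you have a -104.5 kcal/mol reaction energy between the minima at the two ends of the path, in electronic energy at B3LYP-D3(BJ)/def2-SVP in the gas phase.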